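`CC(=O)[N-:1]/[N+:8](C)=[N:4]/C.C1CC1[CH:7]=[CH2:3]`

The bonds to look for are N4-C7 and N1-C3; find their four atoms in the reaction as drawn: `CC(=O)[N-:1]/[N+:8](C)=[N:4]/C.C1CC1[CH:7]=[CH2:3]>>CC(=O)[N:1]1[N:8](C)[N:4](C)[C@@H:7](C2CC2)[CH2:3]1`. As drawn, from left to right, this step is a 1,3-dipolar cycloaddition of an azimine to an alkene.

What are you looking at on the left? The azimine is a chain of three nitrogens, N1, N8 and N4. N1 carries the negative charge and an acetyl group, N8 carries the positive charge and a methyl group, and N4, double-bonded to N8, carries a second methyl group. The other molecule is an alkene with two distinct ends: C7 bears a cyclopropyl group and one hydrogen, and C3 is a methylene end. And on the right? You have one neutral molecule, with a five-membered ring running N1, N8, N4, C7, C3. Which bonds are new? N4-C7 forms, joining a methyl-bearing nitrogen to the cyclopropyl-bearing carbon, and N1-C3 forms, joining the acetyl-bearing nitrogen to the methylene end. Which bonds are gone? None outright: N4-N8 drops to a single bond, and C7-C3 drops to a single bond. What else does the drawing show? C7 is now a stereocentre, drawn with one configuration, and the formal charges on N1 and N8 are gone.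

One set of geometries, optimised at B3LYP-D3(BJ)/def2-SVP, serves both levels; the comparison is of electronic energies in the gas phase; reaction energies are differences between the separate, relaxed molecules of the two sides. This step's reaction energy is -48.2 kcal/mol at B3LYP-D3(BJ)/def2-SVP and -49.9 kcal/mol at ωB97M-V/def2-TZVP: the reaction energy shifts by -1.7 kcal/mol. Within the class, over 232 counted steps, the shift has a median of -1.5 kcal/mol, eight of ten from -2.9 kcal/mol to -0.2 kcal/mol; among those counted, this step lies inside that span. On a further step of the class, the estimate of the reaction energy at ωB97M-V/def2-TZVP is the value at B3LYP-D3(BJ)/def2-SVP less 1.5 kcal/mol; the margin is 1.4 kcal/mol, as far as that span reaches from the median; the margin is on the shift between the two levels alone, not on how accurate either level is. Worked on this step, -48.2 kcal/mol less 1.5 kcal/mol makes -49.7 kcal/mol; at ωB97M-V/def2-TZVP the calculation gives -49.9 kcal/mol, a gap of 0.2 kcal/mol, inside the margin.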